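I begin with the drawing. The ethyl member starts from `CC[N-:6]/[N+:3](C)=[N:8]/C`. N6 carries the ethyl group and the formal negative charge. N3 carries a methyl group and the formal positive charge. N8 carries a methyl group. The partner is `Cl[C:5]#[CH:1]`, with chlorine on C5 and hydrogen on C1. The other member starts from `C/[N:8]=[N+:3](\C)[N-:6]C(=O)C(F)(F)F`. I compare the two atom by atom. N3 and N8 look the same in both. The partner is the same in both. One thing differs: N6 carries a trifluoroacetyl group in place of the ethyl group.

Now the step as drawn: `CC[N-:6]/[N+:3](C)=[N:8]/C.Cl[C:5]#[CH:1]>>CC[N:6]1[N:3](C)[N:8](C)[C:5](Cl)=[CH:1]1`. N8-C5 forms. N6-C1 forms. That closes a ring of five atoms: N6, N3, N8, C5 and C1. I fix the position of the change now. It sits directly on N6, an atom that gains a new bond.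

What would one expect from these structures? The forecaster reasoned that the push of electrons from the charged N6 into the alkyne would govern the barrier. It thought an ethyl group would leave that charge on N6. It argued that the trifluoroacetyl group would draw the charge onto the carbonyl oxygen and weaken the push. It also expected ring closure to give up the conjugation of N6 with the carbonyl group, but that is mistaken: N6 ends as an amide nitrogen, still conjugated with the carbonyl. The forecaster concluded that the ethyl member would have the lower barrier, and it expected a clear gap between the two.

The level is ωB97M-V/def2-TZVP//B3LYP-D3(BJ)/def2-SVP in the gas phase and the energies are given in electronic energy, unless something else is named; a barrier is counted from the separated molecules. On the order of the two barriers: the blind forecast that the ethyl member would have the lower barrier does not hold: the barrier in electronic energy above the separated molecules at ωB97M-V/def2-TZVP//B3LYP-D3(BJ)/def2-SVP in the gas phase for the trifluoroacetyl member, 12.5 kcal/mol, is lower than that for the ethyl member, 16.6 kcal/mol. The blind forecast of 5.0 kcal/mol for the gap by which the ethyl member would lie below the other, both barriers taken in electronic energy above the separated molecules at ωB97M-V/def2-TZVP//B3LYP-D3(BJ)/def2-SVP in the gas phase, came out 9.1 kcal/mol too large. From one member to the other, the barrier in electronic energy above the separated molecules at ωB97M-V/def2-TZVP//B3LYP-D3(BJ)/def2-SVP in the gas phase of the ethyl member lies 4.1 kcal/mol above that of the trifluoroacetyl member.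

I want the transition states now. I start from N6-C1, the bond on the atom that carries the change, and set N8-C5 beside it. For the ethyl member, N6-C1 at the transition state of the ethyl member, 2.21 Å, is longer than N8-C5, 2.16 Å. Now the other member: N8-C5 at the transition state of the trifluoroacetyl member, 2.17 Å, and N6-C1, 2.18 Å, are about the same.

Distances alone leave one question open. I need one more yardstick. By bond order is meant the Wiberg bond order in the IAO basis, at B3LYP-D3(BJ)/def2-SVP. How far has each new bond come? At the transition state of the ethyl member, N6-C1 and N8-C5 are about equally far along. At the transition state of the trifluoroacetyl member, N6-C1 and N8-C5 are about equally far along. Now I set the two members side by side: the two members are about the same in the N8-C5 distance, the share of its change in bond order that N8-C5 has made and the share of its change in bond order that N6-C1 has made, all at the transition state. Where on the path do these saddle points sit? The transition state is early in both members.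

That settles the transition states. I move to the far end of the step, the finished ring. The reaction energy in electronic energy between the separate, relaxed molecules of the two sides at ωB97M-V/def2-TZVP//B3LYP-D3(BJ)/def2-SVP in the gas phase for the trifluoroacetyl member, -66.9 kcal/mol, is lower than that for the ethyl member, -60.2 kcal/mol.

One look remains, at the two barriers with the method used for the geometries. The barrier in electronic energy above the separated molecules at B3LYP-D3(BJ)/def2-SVP in the gas phase for the trifluoroacetyl member, 6.3 kcal/mol, is lower than that for the ethyl member, 12.1 kcal/mol.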